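Take the two dienes as you would draw them, `[CH2:7]=[CH:5][C:1](=[CH2:9])C(F)(F)F` and `[CH2:7]=[CH:5][C:1](=[CH2:9])S(C)(=O)=O`, each meeting acrolein, `[CH2:2]=[CH:6]C=O`. What differs? One group on C1: trifluoromethyl in one member, methylsulfonyl in the other. Where does that group sit relative to the reacting atoms? C1 is bonded to C5 and to the methylene end C9. Two bonds form, C7-C6 and C9-C2, and they close a six-membered ring. C1 takes part in neither, yet it stands right next to C9 and belongs to the new ring. In the drawn product C5-C1 rises to a double bond, C7-C5 and C1-C9 drop to single bonds, and C6-C2, the double bond of acrolein, drops to a single bond.

What should such a group do to the barrier? The forecaster reasoned that the diene would donate into acrolein, and that both groups would work against this donation. It thought the trifluoromethyl group would withdraw through the framework of single bonds alone. The forecaster judged the methylsulfonyl group to be the stronger deactivator, withdrawing through conjugation with the diene as well. It also expected the oxygen atoms near C9 to add a penalty. The forecaster expected the trifluoromethyl member to have the lower barrier, and it guessed a figure for the gap as well.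

Barriers are counted from the separated molecules; unless something else is named they are given in electronic energy, in the gas phase, at ωB97M-V/def2-TZVP//B3LYP-D3(BJ)/def2-SVP. Each member's transition state is the exo one; the endo paths are not compared here. The blind forecast that the trifluoromethyl member would have the lower barrier does not hold: the barrier in electronic energy above the separated molecules at ωB97M-V/def2-TZVP//B3LYP-D3(BJ)/def2-SVP in the gas phase for the methylsulfonyl member, 14.2 kcal/mol, is lower than that for the trifluoromethyl member, 16.0 kcal/mol. On the size of the gap, the blind forecast of 1.5 kcal/mol for the gap by which the trifluoromethyl member would lie below the other, both barriers taken in electronic energy above the separated molecules at ωB97M-V/def2-TZVP//B3LYP-D3(BJ)/def2-SVP in the gas phase, came out 3.3 kcal/mol too large. Set side by side, the barrier in electronic energy above the separated molecules at ωB97M-V/def2-TZVP//B3LYP-D3(BJ)/def2-SVP in the gas phase of the trifluoromethyl member lies 1.8 kcal/mol above that of the methylsulfonyl member.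

Now you look at each transition state. C1 is bonded to C9, and C9 gains the bond to C2. The next bond to ask about is C9-C2, with C7-C6 at the other end of the diene beside it. How long are these two? C9-C2 at the transition state of the trifluoromethyl member, 2.07 Å, is shorter than C7-C6, 2.55 Å. And the other diene? C9-C2 at the transition state of the methylsulfonyl member, 2.07 Å, is shorter than C7-C6, 2.56 Å.

How far has each bond come? Your yardstick here: the bond orders are of Wiberg's kind, in the IAO basis, at B3LYP-D3(BJ)/def2-SVP. C9-C2 is further along than C7-C6 at the transition state of the trifluoromethyl member, and at the transition state of the methylsulfonyl member, C7-C6 is less advanced than C9-C2. Compare the members directly: the two members are about the same in the C7-C6 distance, the C9-C2 distance, the share of its change in bond order that C7-C6 has made and the share of its change in bond order that C9-C2 has made, all at the transition state. Where on the path do these saddle points stand? The transition state is early in both members.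

Where does the step end? The reaction energy in electronic energy between the separate, relaxed molecules of the two sides at ωB97M-V/def2-TZVP//B3LYP-D3(BJ)/def2-SVP in the gas phase for the methylsulfonyl member, -49.6 kcal/mol, is lower than that for the trifluoromethyl member, -48.5 kcal/mol. Finally, the barriers once more: the barrier in electronic energy above the separated molecules at B3LYP-D3(BJ)/def2-SVP in the gas phase for the trifluoromethyl member, 8.5 kcal/mol, is higher than that for the methylsulfonyl member, 7.1 kcal/mol.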